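The azide `CS(=O)(=O)[N:4]=[N+:2]=[N-:5]` carries a methylsulfonyl group on N4, and the sulfur of that group also bears two oxygens and a methyl group. N2, in the middle of the nitrogen chain, has a formal positive charge, while the terminal N5 has a formal negative charge and no substituent. The alkene `C[C:3](C)=[CH2:7]` also has two different ends: C3 bears two methyl groups and no hydrogen, whereas C7 is a methylene end with two hydrogens. A ring closes when N4 and N5 each bond to one alkene carbon, and two pairings are open. One joins the two ends that carry substituents, as in `CS(=O)(=O)[N:4]=[N+:2]=[N-:5].C[C:3](C)=[CH2:7]>>CS(=O)(=O)[N:4]1[N:2]=[N:5][CH2:7][C:3]1(C)C`: N4-C3 and N5-C7 form, which gives `CC1(C)CN=NN1S(C)(=O)=O`. This is the substituted carbon at substituted nitrogen path. The other crosses the pairing, as in `CS(=O)(=O)[N:4]=[N+:2]=[N-:5].C[C:3](C)=[CH2:7]>>CS(=O)(=O)[N:4]1[N:2]=[N:5][C:3](C)(C)[CH2:7]1`: N4-C7 and N5-C3 form, which gives `C[C:3]1(C)[CH2:7][N:4](S(C)(=O)=O)[N:2]=[N:5]1`. This is the substituted carbon at terminal nitrogen path. Where N4-C3 closes, the nitrogen with the sulfonyl group is bonded to the carbon with the two methyl groups; where N4-C7 closes, that nitrogen is bonded to the methylene carbon, and C3 is bonded to N5. Each product has a ring of five atoms: N4, N2, N5, C3 and C7. On both paths C3-C7 drops to a single bond and N4-N2 drops to a single bond. At both transition states the reacting atoms form a ring of five atoms. The drawings leave several things open. How long are the new bonds at each transition state, and are the two bonds of a path equal in length? How far have they come in bond order? How high does each barrier stand above the starting molecules, and which path has the smaller one? Do the products differ in energy?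

Take the path that joins N4 to C3. At its optimised saddle point, N4-C3 at the transition state of the substituted carbon at substituted nitrogen path, 2.29 Å, is longer than N5-C7, 2.12 Å. To say how far these bonds have come, a measure is needed: the bond orders are of Wiberg's kind, in the IAO basis, at B3LYP-D3(BJ)/def2-SVP. For this pair of bonds, on average the two forming bonds stand at 31% of their change in bond order at the transition state of the substituted carbon at substituted nitrogen path. At the saddle point of the path that joins N4 to C7, N4-C7 at the transition state of the substituted carbon at terminal nitrogen path, 2.19 Å, and N5-C3, 2.17 Å, are about the same. Here, on average the two forming bonds stand at 34% of their change in bond order at the transition state of the substituted carbon at terminal nitrogen path.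

Energies come next. Here the level is ωB97M-V/def2-TZVP//B3LYP-D3(BJ)/def2-SVP in the gas phase, energies are told in electronic energy and a barrier is measured from the separated molecules, save where something else is named. Both paths leave from the same azide and the same alkene. Set side by side, from the substituted carbon at terminal nitrogen path to the substituted carbon at substituted nitrogen path the barrier in electronic energy above the separated molecules at ωB97M-V/def2-TZVP//B3LYP-D3(BJ)/def2-SVP in the gas phase goes down by 2.9 kcal/mol, from 20.7 kcal/mol to 17.8 kcal/mol. For the fork drawn above, the substituted carbon at substituted nitrogen path is favoured over the substituted carbon at terminal nitrogen path, of the paths computed. Next come the products of the two pairings, with their different ring substitution. The reaction energy in electronic energy between the separate, relaxed molecules of the two sides at ωB97M-V/def2-TZVP//B3LYP-D3(BJ)/def2-SVP in the gas phase on the substituted carbon at terminal nitrogen path, -31.7 kcal/mol, and that on the substituted carbon at substituted nitrogen path, -31.0 kcal/mol, are about the same.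

What else sets the two transition states apart? One question is their position along the path: the transition state is early in both paths. Another is how far the new bonds have come on average: the mean share of their change in bond order that the two forming bonds have made at the transition state of the substituted carbon at terminal nitrogen path, 34%, and that at the transition state of the substituted carbon at substituted nitrogen path, 31%, are about the same. Do the two new bonds of a path advance at one pace? The synchronicity at the transition state of the substituted carbon at terminal nitrogen path, 0.98, is larger than that at the transition state of the substituted carbon at substituted nitrogen path, 0.79. How do the barriers look at the level that supplied the geometries? The barrier in electronic energy above the separated molecules at B3LYP-D3(BJ)/def2-SVP in the gas phase on the substituted carbon at substituted nitrogen path, 10.2 kcal/mol, is lower than that on the substituted carbon at terminal nitrogen path, 13.8 kcal/mol.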